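The groups beside the moving bond are the place to start in this drawing: `c1nc(NS(c2cc(C#N)c([O:4][c:7]3[c:3](-[c:10]4[cH:8]cn[n:2]4[CH3:6])[cH:5]ccc3)cc2)(=O)=O)sn1`. The moving part is C10-C3, the bond that joins a five-membered ring holding N2 and a further nitrogen to a benzene ring. Next to the axis, N2 bears a methyl group, C8 bears a hydrogen, C7 bears an ether oxygen and C5 bears a hydrogen. The rest of the molecule hangs from O4: an aryl ring with a nitrile beside the oxygen and, opposite the oxygen, a sulfonyl group whose nitrogen leads to a five-membered ring holding sulfur. The step is a biaryl-type turn through the plane. In the flat form N2 lines up with C5, and C8 with C7. Behind both energies and geometries stands OrbMol v2 (a neural network potential). A blind forecast came ahead of the calculation, and an answer sets out its reasoning before the results.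

Working from the drawing alone, the forecaster reasoned that the wider exterior angles of the five-membered ring pulled its neighbouring groups back, which made the crowding milder than between a comparable pair of six-membered rings. The forecaster picked out the methyl on N2 and the aryloxy oxygen O4 on C7 as the substantial groups, and saw that in this flat form they lay on opposite sides, which avoided direct contact between them. The forecaster took the press of the methyl, through H6, against H5 as the main cost, akin to an ortho clash in a methylated biaryl but eased by the five-membered geometry. The contact of H8 with O4 was judged roughly neutral, a weak attraction offset by lone-pair crowding and some repulsion. Flattening, the forecaster thought, gained some conjugation between the rings yet gave up a favourable contact between the face of the five-membered ring and the aryloxy ring, which was pictured as roughly perpendicular at the minimum. With the methyl free to rotate and the bond angles free to splay, the forecaster settled on a modest barrier and a strongly twisted start.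

What does the turn cost? Gas-phase electronic energy is meant, counted from the starting minimum. The computation shows a 6.3 kcal/mol barrier. The barrier is that of one starting conformer. The step ends 1.4 kcal/mol above its start, and the end state faces a return barrier of 4.9 kcal/mol. The potential was built to copy ωB97M-V with def2-TZVPD.

The geometry of the passage comes next. At the transition state the twist about C10-C3 comes to 2°; it is about 55° before the turn and about 70° after the turn. The dihedral angle N2-C10-C3-C7 is 180° at the transition state. On the edge where N2 faces C5, the closest contact at the saddle point is H6···H5 at 2.05 Å. Where C8 passes C7, the nearest approach is H8···O4 at 2.22 Å. The bond itself and the angle beside it complete the picture. C10-C3 comes to 1.48 Å in the transition state, against 1.47 Å before the turn and 1.48 Å after the turn. Before the turn the angle C8-C10-C3 is 131°, at the transition state 129°, after the turn 131°. The passage with N2 facing C7 was not computed.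

The verdicts on the forecast remain. On the barrier the forecaster said 4.5 kcal/mol, which is 1.8 kcal/mol too low. For the twist at the start the guess, 55°, equals what was computed.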